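`[Rh+2:2]<-1<-2<-3<-4(<-[c]5(C)[c-]1(C)[c]4([c]2([c]35C)C)C)(<-[n:5]1c(nc2-c(nc(n(C)c2=O)=O)n1CCCC)-c1[cH:3]cc(C)o1)[O:6]C(=[O:1])C(C)(C)C`

The organic partner is a methylfuran carried on a fused pair of nitrogen rings with two carbonyl groups, a butyl group and a methyl group on nitrogen, and it sits on Rh2 through ring nitrogen N5. Here is the step: `[Rh+2:2]<-1<-2<-3<-4(<-[c]5(C)[c-]1(C)[c]4([c]2([c]35C)C)C)(<-[n:5]1c(nc2-c(nc(n(C)c2=O)=O)n1CCCC)-c1[cH:3]cc(C)o1)[O:6]C(=[O:1])C(C)(C)C>>[Rh+2:2]<-1<-2<-3<-4<-5([c:3]6c(oc(C)c6)-c6[n:5]1n(CCCC)c1nc(=O)n(C)c(=O)c-1n6)(<-[O:6]=C([OH:1])C(C)(C)C)<-[c]1([c]5(C)[c]2([c-]3(C)[c]14C)C)C`. The ligands of Rh2 at the start include pentamethylcyclopentadienyl and pivalate. O6 holds the carboxylate to Rh2, O1 is its carbonyl oxygen, and H3 sits on furan carbon C3. As drawn, Rh2-C3 and H3-O1 form, and C3-H3 breaks. The step is a carbon-hydrogen cleavage at rhodium in which a bound carboxylate takes the hydrogen. Though it is not drawn, at the start C3 is in contact with Rh2. This is one step of the cycle, from a complex treated as formed. The system is a singly charged cation, treated without a counterion. A neural network potential named OrbMol v2 provided both geometries and energies.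

Given the drawing, the type of step and a note on the start, and no number, the forecaster took the metal for a crowded, electron-poor cation, with the methylated ring donating strongly over three sites, N5 anchoring the substrate, and O1 left loose and pointing toward H3. With C3 already touching Rh2, it judged that much of the cost of opening the carboxylate had been paid, and that the climb was mainly a modest shift of H3 from C3 to O1. It counted the electron-rich furan and the fairly strong internal base of the pivalate as help. Against them it set the new metal ring fused to the furan, which splayed the outer angles and hindered the approach of C3 to Rh2, along with an electron-poor fused heterocycle that weakened N5 as a donor and some crowding from the butyl group. For the end it weighed a strong metal-aryl bond against ring strain, with a neutral acid held through its carbonyl oxygen replacing an anionic oxygen donor, and it settled on a slightly downhill step. It placed the saddle fairly central, with Rh2-C3 almost formed and C3-H3 clearly stretched.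

OrbMol v2 aims to copy ωB97M-V/def2-TZVPD, and a small network taught at that level on similar steps corrected its electronic energies. The barrier counts from the form with a free carboxylate arm, not from the chelate. The measure is gas-phase electronic energy, from the starting form. The calculation found a saddle point 10.9 kcal/mol above the start. The path started from a single initial conformer. The guess for the barrier, 10.0 kcal/mol, came out 0.9 kcal/mol too low. The step ends 3.5 kcal/mol below its start. The guess of -1.0 kcal/mol for end minus start proved 2.5 kcal/mol too high. Electronic energies hold no zero-point energy, and a hydrogen moves in this step.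

Now the geometry. Rh2-C3 is 2.21 Å at the top, against 2.57 Å at the outset and 2.04 Å at the finish. On Rh2-C3 at the saddle the forecaster named 2.20 Å, which is 0.01 Å too short. C3-H3 passes from 1.08 Å at the outset to 1.32 Å at the top. The guess for C3-H3 at the transition state, 1.35 Å, ended up 0.03 Å too long. At the top H3-O1 is 1.31 Å, at the finish 0.98 Å. The angle C3-H3-O1 is 172° at the top. Rh2-O6 goes from 2.05 Å at the outset to 2.10 Å at the top and to 2.16 Å at the finish. The angle N5-Rh2-C3 is 78° at the top and 78° at the finish. The angle O6-Rh2-C3 measures 98° at the top.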